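Let us start at the board with the step as drawn: `CC[S@@:5]([S:3][CH2:7]C)=[O:2]>>C[CH:7]=[S:3].CC[S:5][OH:2]`. S5 carries an ethyl group and the oxygen O2, and it is joined to S3. S3 is joined in turn to C7, which bears a methyl group and H7. As drawn, from left to right, this step is a syn elimination of a thiosulfinate over five centres, giving a thiocarbonyl compound and a sulfenic acid. Reading across the arrow, H7-O2 forms, while H7-C7 and S3-S5 break. C7-S3 rises to a double bond, and S5-O2 drops to a single bond. We count H7, O2, S5, S3 and C7, the five atoms that form the ring at the transition state.

What might we expect from these structures alone? The forecaster reasoned that the weak S3-S5 bond and a fairly basic sulfinyl oxygen should lower the barrier against an all-carbon version. It expected the methyl group on C7 to stabilise the thiocarbonyl product slightly. The new carbon-sulfur pi bond was thought to be weak, and the forecaster judged that the driving force at the transition state would be modest. The forecaster also judged that the products would carry a poor pi bond and a weak sulfur-oxygen single bond. It reasoned that the new H7-O2 bond would only partly repay the lost bonds, so the step should be uphill in electronic energy.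

Now we need to agree on what a number means. Unless something else is named, an energy here is an electronic energy at ωB97M-V/def2-TZVP on geometries from B3LYP-D3(BJ)/def2-SVP in the gas phase, and a barrier is counted from the reactant at its lowest located minimum. On that footing, the calculation gives a 27.8 kcal/mol barrier in electronic energy above the reactant at its lowest located minimum at ωB97M-V/def2-TZVP//B3LYP-D3(BJ)/def2-SVP in the gas phase. The blind forecast of 28.0 kcal/mol for the barrier in electronic energy above the reactant at its lowest located minimum at ωB97M-V/def2-TZVP//B3LYP-D3(BJ)/def2-SVP in the gas phase lies 0.2 kcal/mol over the calculated value and counts as a hit.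

Let us walk through the kinds of energy from that bare value. Zero-point energy is the vibrational energy that a molecule keeps even at absolute zero. With that term included, we write down a 24.2 kcal/mol barrier in electronic energy with zero-point energy above the reactant at its lowest located minimum at ωB97M-V/def2-TZVP//B3LYP-D3(BJ)/def2-SVP in the gas phase. Next comes a 24.0 kcal/mol barrier in enthalpy above the reactant at its lowest located minimum at ωB97M-V/def2-TZVP//B3LYP-D3(BJ)/def2-SVP in the gas phase. Then we reach a 24.9 kcal/mol barrier in free energy (harmonic, 1 atm) above the reactant at its lowest located minimum at ωB97M-V/def2-TZVP//B3LYP-D3(BJ)/def2-SVP in the gas phase. With the other standard state, the board shows a 24.9 kcal/mol barrier in free energy (harmonic, 1 M) above the reactant at its lowest located minimum at ωB97M-V/def2-TZVP//B3LYP-D3(BJ)/def2-SVP in the gas phase. Treating the low modes separately, we have a 24.4 kcal/mol barrier in free energy (low modes after Grimme, 1 atm) above the reactant at its lowest located minimum at ωB97M-V/def2-TZVP//B3LYP-D3(BJ)/def2-SVP in the gas phase. The last entry in this column is a 24.4 kcal/mol barrier in free energy (low modes after Grimme, 1 M) above the reactant at its lowest located minimum at ωB97M-V/def2-TZVP//B3LYP-D3(BJ)/def2-SVP in the gas phase.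

Now we keep the structures and change the method. With the saddle point and the minima on both sides kept as optimised at B3LYP-D3(BJ)/def2-SVP, the barrier in electronic energy above the reactant at its lowest located minimum in the gas phase comes to 17.6 kcal/mol at B3LYP-D3(BJ)/def2-SVP, 20.2 kcal/mol at B3LYP/6-31G(d), 21.3 kcal/mol at B3LYP-D3(BJ)/6-31G(d), 17.8 kcal/mol at PBE0-D3(BJ)/def2-SVP and 27.8 kcal/mol at ωB97M-V/def2-TZVP. We can hold these one at a time against the method that supplied the geometries. Set against B3LYP-D3(BJ)/def2-SVP, B3LYP/6-31G(d)//B3LYP-D3(BJ)/def2-SVP raises the barrier, counted from the reactant at its lowest located minimum, by 2.6 kcal/mol, both in electronic energy in the gas phase. Likewise, set against B3LYP-D3(BJ)/def2-SVP, B3LYP-D3(BJ)/6-31G(d)//B3LYP-D3(BJ)/def2-SVP raises the barrier, counted from the reactant at its lowest located minimum, by 3.7 kcal/mol, both in electronic energy in the gas phase. Finally, set against B3LYP-D3(BJ)/def2-SVP, PBE0-D3(BJ)/def2-SVP//B3LYP-D3(BJ)/def2-SVP moves the barrier, counted from the reactant at its lowest located minimum, by 0.2 kcal/mol, which counts as about the same, both in electronic energy in the gas phase.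

Where does the step lead? The calculation has a 16.6 kcal/mol reaction energy in electronic energy between the minima at the two ends of the path at ωB97M-V/def2-TZVP//B3LYP-D3(BJ)/def2-SVP in the gas phase. We also note an 8.0 kcal/mol reaction energy in electronic energy between the minima at the two ends of the path at B3LYP-D3(BJ)/def2-SVP in the gas phase. We finish with a 19.7 kcal/mol reaction energy in electronic energy between the separate, relaxed molecules of the two sides at ωB97M-V/def2-TZVP//B3LYP-D3(BJ)/def2-SVP in the gas phase. The blind forecast of 12.0 kcal/mol for the reaction energy in electronic energy between the separate, relaxed molecules of the two sides at ωB97M-V/def2-TZVP//B3LYP-D3(BJ)/def2-SVP in the gas phase lies 7.7 kcal/mol under the calculated value.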